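Bonds to make and bonds to break can be read off the labels of `N[C:3](=N/[C:7](O)=[CH:5]/O)[NH2:4]>>N[C:3]1=N[C:7]1(O)[CH:5](O)[NH2:4]`. The bonds that change in this step: a carbon-carbon bond forms, a carbon-nitrogen bond forms, a carbon-nitrogen bond breaks and a carbon-carbon double bond becomes a single bond; the members of its class, steps that start from one molecule, drawn from two public data sets and recomputed here, share this pattern. For the class it counts which bonds change and which of them share an atom, nothing else in the molecule; no member has more than 10 non-hydrogen atoms. Two bonds have to be made, C7-C3 and N4-C5, and one has to be broken, C3-N4, while C7-C5 drops to a single bond. The reactant is an open chain with no ring. C3 is the central carbon of a guanidine unit: it bears two amino groups, one of them N4, and a double bond to an unlabelled nitrogen. That nitrogen is joined by a single bond to C7. C7 and C5 make up an enediol unit: C7 carries a hydroxyl group and is double-bonded to C5, and C5 carries a second hydroxyl group and one hydrogen. The product holds a new three-membered ring of C3, C7 and the unlabelled nitrogen, with the double bond from that nitrogen to C3 now inside the ring. C3 now bears a single amino group, C7 is a saturated ring carbon carrying its hydroxyl group and C5, and C5 is a hemiaminal carbon with N4 as its amino group. Geometries from B3LYP-D3(BJ)/def2-SVP; on them electronic energies in the gas phase, barriers from the minimum at the reactant end of the path. 90.4 kcal/mol at B3LYP/def2-SVP, 89.8 kcal/mol at B3LYP-D3(BJ)/def2-SVP: this step's barrier moves by -0.6 kcal/mol between the two. Among the 182 steps of its class computed alike the median move is -0.7 kcal/mol; between -1.8 kcal/mol and +0.2 kcal/mol lie eight of ten: this step lies inside that span. The allowance, 1.1 kcal/mol, is larger than the class's median move, -0.7 kcal/mol: on a next step of this class computed alike expect the barrier at B3LYP-D3(BJ)/def2-SVP within 1.1 kcal/mol of the barrier at B3LYP/def2-SVP with the median added, as in eight of ten or more of these steps; on a single step the median may bring the sum nearer or take it further off. If nothing is added, this step's barrier at B3LYP/def2-SVP is 0.6 kcal/mol off the one at B3LYP-D3(BJ)/def2-SVP; the class's median added gives a sum of 89.7 kcal/mol, 0.1 kcal/mol away: within the allowance. The 182 steps counted include this step.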